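Start with the groups on and next to the reacting atoms, as drawn: `Brc1ccc([C:11]2=[CH:4][C@H:3]3[CH:9]=[CH:2][C@@H:7]2[CH2:6][CH2:5]3)cc1>>Brc1ccc(-[c:11]2[cH:4][cH:3][cH:9][cH:2][cH:7]2)cc1.[CH2:6]=[CH2:5]`. As drawn, from left to right, this step is a retro-Diels-Alder loss of an alkene from a bicyclooctadiene to an arene.

The reactant has two bridgehead carbons, C3 and C7, and each carries one hydrogen. Three bridges join them: an alkene bridge of C4 and C11, a second alkene bridge of C9 and C2, and a saturated bridge of the methylene carbons C5 and C6. C5 is bonded to C3, and C6 is bonded to C7. The only substituent on the bicyclic frame is a bromophenyl group on C11, with the bromine para to the ring bond to C11. C11 is bonded directly to C7, so the aryl group stands next to one reacting bridgehead. C4, the other alkene carbon of that bridge, carries a hydrogen and links C11 to C3. C9 and C2 each carry a hydrogen as well.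

Two bonds break: C3-C5 and C7-C6. C6-C5 rises to a double bond, and that methylene pair leaves as ethene. C11, C4, C3, C9, C2 and C7 make up a six-membered ring in the reactant, and this ring becomes the benzene ring of the para-bromobiphenyl product. C3-C4, C3-C9, C11-C7 and C7-C2 gain double-bond character. C4-C11 and C2-C9, drawn double in the reactant, end up as ring bonds of the arene.

All barriers rest on electronic energies from B3LYP-D3(BJ)/def2-SVP; as its zero a barrier has the reactant at its lowest located minimum; a solvent model enters by single points alone, on the geometries optimised in the gas phase. This step's barrier stands at 29.4 kcal/mol in the gas phase and at 29.2 kcal/mol in a conductor-like polarizable continuum model of toluene; that makes a shift of -0.2 kcal/mol. With 158 steps of this class counted, this change of medium moves the barrier by -0.4 kcal/mol in the median; -0.6 kcal/mol to -0.1 kcal/mol covers eight of ten steps; this step belongs to those counted and lies within that span. For a further step that belongs to this class, take 0.4 kcal/mol off its barrier in the gas phase to estimate the one in the conductor-like model of toluene, in most cases within 0.3 kcal/mol, the span's greatest distance from the median; the margin speaks of the shift alone and leaves open whether the continuum model is right; the margin of this class is larger than half of its median shift (0.3 kcal/mol against 0.4 kcal/mol): in eight of ten counted steps the barrier shifts the same way, by -0.6 kcal/mol at one end and -0.1 kcal/mol at the other. Worked through for this step, 29.4 kcal/mol less 0.4 kcal/mol equals 29.0 kcal/mol, beside 29.2 kcal/mol computed in the conductor-like model of toluene, so that 0.2 kcal/mol lies between the two, inside the margin; with nothing taken off the gap would be the same, 0.2 kcal/mol.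

How often such an estimate holds was counted on some computed cases of the class; for further cases it may hold less often.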